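Which groups sit on or next to the reacting atoms of `CO[B:1](OC)[C@H:8]1[CH:3]=[CH:7][C:2](c2ccncc2)=[CH:5]1>>CO[B:1](OC)[C@@H:3]1[CH:8]=[CH:5][C:2](c2ccncc2)=[CH:7]1`? The molecule is built on a cyclopentadiene ring of five carbons. C8 is its one saturated ring carbon, and it bears a hydrogen and a dimethoxyboryl group, attached through boron B1. The two ring neighbours of C8 are C3 and C5, each bearing a hydrogen. C3 is double-bonded to C7, which also bears a hydrogen, and C5 is double-bonded to C2. C2 bears a pyridyl group, attached through the pyridine carbon opposite the ring nitrogen.

As drawn, from left to right, this step is a [1,5]-sigmatropic shift of a boryl group around a cyclopentadiene ring. The two sides of this step are mirror images of one molecule, which a drawing without stereo marks does not show: the step is degenerate.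

Which bonds change at boron? B1-C8 breaks and B1-C3 forms, and the new bond lies on the ring neighbour of the carbon that bore the boryl group.

Which bonds change around the ring? C3-C7 drops to a single bond, and C2-C5 drops to a single bond. C8-C5 rises to a double bond, and C7-C2 rises to a double bond.

What is new in the product? In `CO[B:1](OC)[C@@H:3]1[CH:8]=[CH:5][C:2](c2ccncc2)=[CH:7]1`, C3 is the saturated ring carbon, bearing B1 and a hydrogen, while C8 is a doubly bonded carbon bearing a hydrogen as its one substituent.

Gas phase, electronic energies, barriers from the reactant at its lowest located minimum; the geometries come from B3LYP-D3(BJ)/def2-SVP.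

This step's barrier reads 14.2 kcal/mol at M06-2X/def2-TZVP and 15.4 kcal/mol at ωB97M-V/def2-TZVP, a move by +1.2 kcal/mol. Computed alike, 92 steps of its class show a median move of +0.9 kcal/mol; the middle eight tenths reach from +0.1 kcal/mol to +1.4 kcal/mol: this step lies inside that span. The ωB97M-V/def2-TZVP barrier of a next step computed alike is estimated from its M06-2X/def2-TZVP barrier by adding the class's median, and 0.8 kcal/mol is the allowance: no fewer than eight of ten counted steps lay within the allowance. Left as it stands, this step's 14.2 kcal/mol at M06-2X/def2-TZVP lies 1.2 kcal/mol from its barrier at ωB97M-V/def2-TZVP; with the median added the sum reads 15.1 kcal/mol and misses by 0.3 kcal/mol: within the allowance. This step belongs to the 92 steps counted.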